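Look first at what sits on the reacting atoms in the vinyl member, `C=C/[CH:4]=[N+:1](/C)[CH2-:7].C/[CH:9]=[CH:8]\CC#N>>C=C[C@@H:4]1[N:1](C)[CH2:7][C@@H:8](CC#N)[C@H:9]1C`. The dipole `C=C/[CH:4]=[N+:1](/C)[CH2-:7]` spans C4, N1 and C7. C4 bears the vinyl group and one hydrogen, the middle atom N1 bears a methyl group, and C7 is a bare methylene carbon. The alkene `C/[CH:9]=[CH:8]\CC#N` has a methyl group on C9 and a cyanomethyl group on C8.

What happens to these atoms? Two bonds form, C4-C9 and C7-C8, and C9-C8 and C4-N1 each drop to a single bond. Every product as drawn, such as `C=C[C@H]1[C@H](C)[C@H](CC#N)CN1C`, holds a ring of five atoms, four carbons and one nitrogen.

What differs from member to member? The alkene, the methyl group on N1 and the methylene carbon stay the same, and the group on C4 changes. The methyl member starts from `C/[N+:1]([CH2-:7])=[CH:4]/C`, the ethyl member from `CC/[CH:4]=[N+:1](/C)[CH2-:7]` and the acetyl member from `C/[N+:1]([CH2-:7])=[CH:4]/[C:6](C)=O`. As drawn, the members fall into two pairs. Methyl and ethyl attach through a carbon with single bonds alone. Vinyl and acetyl attach through a carbon that has a double bond of its own, to carbon in vinyl and, at C6, to oxygen in acetyl.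

Which order of barriers would the structures suggest? The forecaster reasoned that a methyl group on C4 would neither spread the charge of the dipole nor stand in the way of the new bond, and that it would give the lowest barrier. The forecaster judged that ethyl would behave almost like methyl and that its extra carbon would press a little on the groups of the alkene, so that ethyl would sit just above methyl. The forecaster expected that vinyl would stabilize the starting dipole and give back part of that gain as C4 bends, and that vinyl would lie above the two alkyl members. The forecaster argued that acetyl would stabilize the dipole most strongly and make it a poorer partner for an alkene with no activating group, and that acetyl would have the highest barrier.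

How high is the climb in each member? Unless the sentence names something else, read every energy as electronic energy at ωB97M-V/def2-TZVP on geometries from B3LYP-D3(BJ)/def2-SVP in the gas phase and every barrier as measured from the separated molecules. The members are compared by their endo transition states, and the exo ones are left out. The blind forecast that the barriers would rise in the order the methyl member, the ethyl member, the vinyl member and the acetyl member holds as far as the calculation tells them apart: in rising order of the barrier in electronic energy above the separated molecules at ωB97M-V/def2-TZVP//B3LYP-D3(BJ)/def2-SVP in the gas phase: the ethyl member, 1.0 kcal/mol, and the methyl member, 1.3 kcal/mol, and the vinyl member, 1.5 kcal/mol, about the same; the acetyl member, 5.8 kcal/mol. Across the four members the calculation arrives at a range of 4.8 kcal/mol between the lowest and the highest value of the barrier in electronic energy above the separated molecules at ωB97M-V/def2-TZVP//B3LYP-D3(BJ)/def2-SVP in the gas phase in the series. Beside it stands a range of 4.6 kcal/mol between the lowest and the highest value of the barrier in electronic energy above the separated molecules at B3LYP-D3(BJ)/def2-SVP in the gas phase in the series.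

Which other quantity moves from member to member? Begin with the reaction energy of the whole step. In rising order of the reaction energy in electronic energy between the separate, relaxed molecules of the two sides at ωB97M-V/def2-TZVP//B3LYP-D3(BJ)/def2-SVP in the gas phase: the methyl member, -72.5 kcal/mol, and the ethyl member, -72.0 kcal/mol, about the same; the vinyl member, -70.0 kcal/mol; the acetyl member, -57.0 kcal/mol.

The transition state comes next, and with it the bonds in the making. Charges are IAO charges and bond orders are Wiberg bond orders in the IAO basis, at B3LYP-D3(BJ)/def2-SVP. Position along the path is the first thing to settle: the transition state is early in all four members. How far have the new bonds come by then? Taking the alkyl pair, the two forming bonds have made 26% of their change in bond order on average at the transition state of the methyl member, and the two forming bonds have made 25% of their change in bond order on average at the transition state of the ethyl member. Turning to the pair with a double bond beside C4, the two forming bonds have made 29% of their change in bond order on average at the transition state of the vinyl member, and the two forming bonds have made 33% of their change in bond order on average at the transition state of the acetyl member. How evenly the bonds change is a separate question. In rising order of the synchronicity at the transition state: the acetyl member, 0.84; the vinyl member, 0.92, and the ethyl member, 0.94, and the methyl member, 0.95, about the same.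

What of the distances themselves? In rising order of the length of C4-C9 at the transition state: the methyl member, 2.37 Å, and the ethyl member, 2.38 Å, about the same; the vinyl member, 2.43 Å, and the acetyl member, 2.44 Å, about the same. At the methylene carbon of the dipole, in rising order of the length of C7-C8 at the transition state: the acetyl member, 2.22 Å; the vinyl member, 2.32 Å; the methyl member, 2.50 Å, and the ethyl member, 2.53 Å, about the same. Taken member by member, C4-C9 and C7-C8 are about equally far along at the transition state of the methyl member, and at the transition state of the ethyl member, C4-C9 and C7-C8 are about equally far along. At the transition state of the vinyl member, C7-C8 and C4-C9 are about equally far along.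

The final question concerns the charges on the reacting carbons. On the dipole carbon that bears the varied group, in rising order of the charge on C4 at the transition state: the acetyl member, -0.18 e; the ethyl member, -0.12 e, and the methyl member, -0.11 e, and the vinyl member, -0.11 e, about the same. At the methylene carbon, in rising order of the charge on C7 at the transition state: the ethyl member, -0.31 e, and the methyl member, -0.31 e, about the same; the vinyl member, -0.26 e; the acetyl member, -0.21 e. On the alkene, the calculation shows C9 with a charge of -0.15 e at the transition state of the methyl member and C8 with a charge of -0.19 e. The same two atoms appear as C9 with a charge of -0.13 e at the transition state of the acetyl member and C8 with a charge of -0.17 e.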